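Straight off the drawing, `CCC(=O)[C:5]1=[CH:1][S:2][C@H:9]1C>>CCC(=O)/[C:5]([CH:1]=[S:2])=[CH:9]\C`: C9 bears a methyl group and one hydrogen, C1 bears one hydrogen, and C5 bears a propanoyl group, whose ketone carbonyl is attached directly to the ring. As drawn, from left to right, this step is a four-electron ring opening of a 2H-thiete. The reactant `CCC(=O)[C:5]1=[CH:1][S:2][C@H:9]1C` is a four-membered ring of S2, C1, C5 and C9, with C1-C5 as its ring double bond and C9 as its one stereocentre. S2-C9 breaks, which opens the ring, and C1-C5 drops to a single bond. S2-C1 rises to a double bond, making C1 a thioaldehyde carbon with a terminal sulfur. C5-C9 rises to a double bond in the product `C/[CH:9]=[C:5](/[CH:1]=[S:2])C(=O)CC`, where the methyl group on C9 is drawn cis to the propanoyl group on C5. Counted from the reactant at its lowest located minimum: electronic energies, gas phase, geometries from B3LYP-D3(BJ)/def2-SVP throughout. 20.3 kcal/mol at B3LYP-D3(BJ)/def2-SVP, 26.6 kcal/mol at ωB97M-V/def2-TZVP: this step's barrier moves by +6.3 kcal/mol between the two. In its class the 106 steps computed alike have a median move of +6.3 kcal/mol; between +5.5 kcal/mol and +7.8 kcal/mol fall eight of ten moves: this step lies inside that span. For a next step of this class computed alike, add the class's median to its barrier at B3LYP-D3(BJ)/def2-SVP and allow 1.5 kcal/mol either way for the barrier at ωB97M-V/def2-TZVP: no fewer than eight of ten counted steps lay within the allowance. Left as they are, this step's two barriers are 6.3 kcal/mol apart; once the median is added the distance is 0.0 kcal/mol (the sum: 26.6 kcal/mol): within the allowance. The 106 steps counted include this step.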